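What bonds change in this step, how high is its barrier in two kinds of calculation, where does it stand among its class, and what allowance does that give for a next step of the class?

Two methoxy groups and a methylene carbon sit on boron, and a ketone carbonyl bearing an ortho-chlorophenyl ring sits next to that methylene carbon, in the step `CO[B:1](OC)[CH2:7][C:9](c1ccccc1Cl)=[O:2]>>CO[B:1](OC)[O:2][C:9](c1ccccc1Cl)=[CH2:7]`.

As drawn, from left to right, this step is a 1,3-shift of boron from carbon to oxygen in an alpha-boryl ketone.

One molecule enters and one leaves, with the same atoms on both sides and no formal charge on either. The reactant is `CO[B:1]([CH2:7][C:9](=[O:2])c1ccccc1Cl)OC`. B1 has three neighbours: the two methoxy oxygens and C7. C7 bears two hydrogens and stands between B1 and C9. C9 is the carbonyl carbon: it holds O2 by a double bond, and C7 and a carbon of the ring by single bonds. The chlorine stands on the ring carbon next to the one bonded to C9. O2 has C9 as its one neighbour and lies three bonds away from B1 along the chain through C7 and C9.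

B1-C7 breaks and B1-O2 forms. C7-C9 rises to a double bond, and C9-O2 drops to a single bond. The methoxy groups, the two hydrogens on C7 and the chlorophenyl ring keep their bonds from one side of the step to the other.

In the product `[CH2:7]=[C:9]([O:2][B:1](OC)OC)c1ccccc1Cl`, B1 bears three oxygen atoms, O2 links B1 to C9, and C7 is a methylene end double-bonded to C9.

Barriers from the reactant at its lowest located minimum, in electronic energy, in the gas phase, on geometries optimised at B3LYP-D3(BJ)/def2-SVP. This step's barrier reads 26.5 kcal/mol at B3LYP-D3(BJ)/def2-SVP and 27.9 kcal/mol at B3LYP-D3(BJ)/def2-TZVP, a move by +1.4 kcal/mol. The 41 steps of its class computed alike show +1.4 kcal/mol in the median for that change, eight of ten between +0.7 kcal/mol and +1.7 kcal/mol: this step lies inside that span. A next step of this class computed alike: its barrier at B3LYP-D3(BJ)/def2-SVP plus the class's median, give or take 0.7 kcal/mol, is what to expect at B3LYP-D3(BJ)/def2-TZVP: it held in eight of ten or more of these steps. For this step the sum is 27.9 kcal/mol and the barrier at B3LYP-D3(BJ)/def2-TZVP 27.9 kcal/mol: 0.0 kcal/mol apart, within the allowance; taken as it is, the barrier at B3LYP-D3(BJ)/def2-SVP misses that at B3LYP-D3(BJ)/def2-TZVP by 1.4 kcal/mol; this step is one of the 41 steps counted.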